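On the left of `CC(C)[C:2]1=[CH:6][C@H:5](C)[N:1]=[N:7][CH2:3]1>>CC(C)[C:2](/[CH:6]=[CH:5]/C)=[CH2:3].[N:7]#[N:1]`, an isopropyl group sits on C2, and a methyl group and one hydrogen sit on C5. As drawn, from left to right, this step is a retro-Diels-Alder loss of dinitrogen from a 3,6-dihydropyridazine to a diene. The reactant `CC(C)[C:2]1=[CH:6][C@H:5](C)[N:1]=[N:7][CH2:3]1` is a six-membered ring, read round as C2, C6, C5, N1, N7, C3 and back to C2. It holds two double bonds, C2-C6 between carbons and N7-N1 between the nitrogens, separated on one side by C5 and on the other by C3. C3 is a methylene carbon bearing two hydrogens, and C6 bears one hydrogen. C5 is the one stereocentre of the reactant, with its methyl group, its hydrogen, C6 and N1 as its four substituents. Each nitrogen carries a single bond to one ring carbon, N1 to C5 and N7 to C3, and neither nitrogen bears hydrogen. Those two carbon-nitrogen bonds, C5-N1 and C3-N7, are the two that break, and they release N7 and N1 as dinitrogen, `[N:7]#[N:1]`, in which N7-N1 is a triple bond. On the carbon side, three bonds change their order. C5-C6 rises to a double bond, C2-C3 rises to a double bond, and C6-C2 drops to a single bond. The new diene `[CH2:3]=[C:2](/[CH:6]=[CH:5]/C)C(C)C` ends in a methylene at C3, and its C5-C6 double bond is drawn trans, with C5 now an alkene carbon bearing the methyl group. C2 keeps the isopropyl group. Both barriers are electronic energies in the gas phase, counted from the reactant at its lowest located minimum, on geometries from B3LYP-D3(BJ)/def2-SVP. This step's barrier is 9.5 kcal/mol at B3LYP-D3(BJ)/def2-SVP and 8.1 kcal/mol at B3LYP-D3(BJ)/def2-TZVP: it moves by -1.4 kcal/mol. Over 326 steps of the class, computed alike, that change has a median of -1.7 kcal/mol; its middle eight tenths run from -2.0 kcal/mol to -1.2 kcal/mol: this step lies inside that span. What to allow for on a next step of this class computed alike: 0.5 kcal/mol around the barrier at B3LYP-D3(BJ)/def2-SVP with the class's median added, as in eight of ten or more of these steps. On this step itself 9.5 kcal/mol with the median added gives 7.8 kcal/mol, 0.3 kcal/mol from the 8.1 kcal/mol at B3LYP-D3(BJ)/def2-TZVP: within that allowance.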